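Two bonds change in `c1(ccc(-c2c[n:1]cc3[C@H](CCCc23)NC(=O)CC)c(c1)F)Cl.c1cc(ccc1[CH2:3][Br:9])F>>c1[n+:1](cc2c(c1-c1c(F)cc(Cl)cc1)CCC[C@@H]2NC(=O)CC)[CH2:3]c1ccc(F)cc1.[Br-:9]`: N1-C3 forms and C3-Br9 breaks. N1 is the ring nitrogen of the substrate. C3 is the methylene carbon of the fluorobenzyl bromide, bonded to Br9 and to the fluorinated ring. In the product N1 bears a formal positive charge and Br9 stands apart as bromide. The drawing shows a substitution of halide by a pyridine-type nitrogen.

I ask one thing of this step: how high is its barrier? That question splits at once. Which kind of energy do I quote? From what do I count it? I pin down the convention now: values are gas-phase electronic energy, counted from the separated molecules, save where noted. Both geometries and energies come from OrbMol v2, a neural network potential. The calculation gives this step a 20.8 kcal/mol barrier in electronic energy above the isolated molecules. A single initial conformer lies behind the barrier.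

I take that as my base and change the kind of energy. Free energy comes next, with the low modes treated after Grimme. In that treatment each vibration's entropy lies between that of a harmonic oscillator and that of a free rotor, the softer vibration standing closer to the rotor, while zero-point energy and enthalpy stay harmonic. The same saddle point then carries a 35.9 kcal/mol barrier in free energy (low modes after Grimme, 1 atm and 298 K) above the separated molecules. The barrier measured from the isolated molecules rises by 15.1 kcal/mol when free energy takes the place of electronic energy.

Now the zero. For two partners I have two candidates: the separated molecules, or the two partners as a pair at the minimum on the reactant side. I move to that minimum and stay with electronic energy. The computed step there has a 30.5 kcal/mol barrier in electronic energy above the partners' complex. From the two partners' complex the electronic barrier is 9.7 kcal/mol higher than from the isolated molecules. I keep that zero and take free energy again. In the calculation this step shows a 31.4 kcal/mol barrier in free energy above the complex of both partners. The potential approximates ωB97M-V with def2-TZVPD.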